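On seeing the structures, the forecaster thought at once of the chlorine-bearing aryl group on the positively charged nitrogen. The reaction as drawn is `Clc1ccc([NH2+:7][BH3-:1])cc1.C[N:8]=[CH2:6]>>Clc1ccc([NH:7][BH2:1])cc1.C[NH:8][CH3:6]`.

As drawn, from left to right, this step is a transfer of two hydrogens from an amine borane to an imine.

Partner A is `[BH3-:1][NH2+:7]c1ccc(Cl)cc1`, which bears B1, H1, H7 and N7, and partner B is `[CH2:6]=[N:8]C`, which bears C6 and N8.

What can be read off the drawing? N7 carries the aryl group, B1 and H7, and B1 carries H1. On the other side, C6 and N8 are joined by a double bond, and N8 bears a methyl group. H7-N7 and B1-H1 break, and H7-N8 and H1-C6 form.

How high should the barrier be? The forecaster reasoned that the aryl group would make the hydrogen on N7 more acidic and would ease the proton transfer. It reasoned that the same group would drain density from boron and would slow the hydride transfer. The forecaster judged C6 a very accessible acceptor for the hydride and N8 moderately basic. The forecaster concluded that these opposing effects would give a barrier typical of cyclic transfers of this kind.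

Where should the saddle point sit, and what should its bonds look like? The forecaster reasoned that partial hydride delivery would polarize the carbon-nitrogen double bond. It reasoned that this polarization would make N8 basic enough to take the proton. The forecaster expected the hydride transfer to be the more advanced of the two. It expected H1-C6 to be moderately stretched at the transition state. It expected H7-N8 to be somewhat shorter relative to its final length. Both transfers should be at a comparable stage, and the transition state should sit centrally along the path.

How high is the climb in the calculation? Unless something else is named, an energy here is an enthalpy at ωB97M-V/def2-TZVP on geometries from B3LYP-D3(BJ)/def2-SVP in the gas phase and a barrier is counted from the complex of the two partners. The overall balance of the step is a reaction energy of -25.5 kcal/mol in enthalpy between the minima at the two ends of the path at ωB97M-V/def2-TZVP//B3LYP-D3(BJ)/def2-SVP in the gas phase. The climb on the way there is a 17.1 kcal/mol barrier in enthalpy above the complex of the two partners at ωB97M-V/def2-TZVP//B3LYP-D3(BJ)/def2-SVP in the gas phase. The blind forecast of 22.0 kcal/mol for the barrier in enthalpy above the complex of the two partners at ωB97M-V/def2-TZVP//B3LYP-D3(BJ)/def2-SVP in the gas phase lies 4.9 kcal/mol over the calculated value.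

What is the length of H7-N8 at the saddle point? The optimised structure has an H7-N8 distance of 1.14 Å at the transition state. The forecast of 1.40 Å for H7-N8 is 0.26 Å longer than the calculated value. The path ends with an H7-N8 distance of 1.02 Å at the product end of the path.

And the bond to C6? The same structure has an H1-C6 distance of 2.11 Å at the transition state. The forecast of 1.50 Å for H1-C6 is 0.61 Å shorter than the calculated value. The path ends with an H1-C6 distance of 1.11 Å at the product end of the path.

What has become of the two bonds that break? They start from an H7-N7 distance of 1.05 Å at the reactant end of the path and a B1-H1 distance of 1.22 Å. The saddle point stretches them to an H7-N7 distance of 1.51 Å at the transition state and a B1-H1 distance of 1.28 Å.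

Which frontier orbitals lie closest across the two partners? The gap from the HOMO of partner A to the LUMO of partner B at B3LYP-D3(BJ)/def2-SVP, 6.8 eV, is larger than the gap from the HOMO of partner B to the LUMO of partner A at B3LYP-D3(BJ)/def2-SVP, 5.7 eV.

Bond orders are Wiberg bond orders in the IAO basis and charges are IAO charges, at B3LYP-D3(BJ)/def2-SVP. Where does the charge go on the way to the saddle point? In the calculation, partner A has taken up 0.30 e of charge at the transition state, and partner B has given up 0.30 e of charge at the transition state.

What do the bond orders say at that point? The bond order of H7-N8 at the transition state, 0.62, is larger than that of H1-C6, 0.10. Likewise, the bond order of B1-H1 at the transition state, 0.84, is larger than that of H7-N7, 0.27. The saddle point also carries a bond order of 1.70 for C6-N8 at the transition state and a bond order of 0.88 for B1-N7.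

How far has each bond come? H7-N8 stands at 63% of its change in bond order, and H7-N7 stands at 65% of its change in bond order. On the hydride side, H1-C6 stands at 11% of its change in bond order, and B1-H1 stands at 14% of its change in bond order. The forecast that the hydride transfer would be the more advanced does not hold: the proton transfer leads. The transfers are also further apart in their progress than the forecaster expected. The four forming and breaking bonds have made 38% of their change in bond order on average. Along the path the bonds change in one stage. The blind forecast that the transition state would be central does not hold: the saddle point is early.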